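In `[H]/N=[C:1](\[CH:2]=[O:7])[C:4](C)(C)[CH3:6]>>C[C:4](C)=[CH2:6].N=[C:1]=[CH:2][OH:7]`, O7-H6 forms. C6-H6 breaks. C4-C1 breaks.

A class here gathers steps in which the same bonds change; in this step a hydrogen-oxygen bond forms, a carbon-carbon bond breaks, a carbon-hydrogen bond breaks, two carbon-carbon single bonds become double bonds and a carbon-oxygen double bond becomes a single bond; its fellow members are steps that start from one molecule, from two public data sets, recomputed here. Membership goes by the changing bonds and by which of them share an atom, not by what else the molecule bears; the largest member has 10 non-hydrogen atoms.

What does the starting molecule carry at these atoms? `[H]/N=[C:1](\[CH:2]=[O:7])[C:4](C)(C)[CH3:6]` is one open-chain molecule. C1 is an imine carbon: it bears a nitrogen with one hydrogen through a double bond, and single bonds to C2 and C4. C2 is the carbon of an aldehyde group, with one hydrogen and a double bond to O7. C4 is the central carbon of a tert-butyl group, with two methyl groups besides C6, and C6 is a methyl carbon too, the one that holds H6.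

Where does H6 go? It passes from C6 to O7. The atoms H6, C6, C4, C1, C2 and O7 make up the ring of six atoms at the transition state.

Which two molecules come out? C4-C6 rises to a double bond, and with its methylene end at C6 this fragment is isobutene. C1-C2 rises to a double bond, and C1 then bears two double bonds, to nitrogen and to C2, in a ketenimine. C2-O7 drops to a single bond, and O7 carries the former H6 as a hydroxyl group.

Gas phase, electronic energies, barriers from the minimum at the reactant end of the path; the geometries come from B3LYP-D3(BJ)/def2-SVP.

This step's barrier is 64.8 kcal/mol at B3LYP/def2-SVP and 65.0 kcal/mol at B3LYP-D3(BJ)/def2-SVP: it moves by +0.2 kcal/mol. Among the 32 steps of its class computed alike the median move is -0.8 kcal/mol; between -1.2 kcal/mol and -0.2 kcal/mol lie eight of ten: this step lies over the upper end of that span. For a next step of this class computed alike, add the class's median to its barrier at B3LYP/def2-SVP and allow 0.6 kcal/mol either way for the barrier at B3LYP-D3(BJ)/def2-SVP: of the steps counted, eight of ten or more bear that out. This step's own barriers, 64.8 kcal/mol at B3LYP/def2-SVP and 65.0 kcal/mol at B3LYP-D3(BJ)/def2-SVP, differ by 0.2 kcal/mol; with the median added the sum reads 64.0 kcal/mol and misses by 1.0 kcal/mol: outside the allowance; for this one step adding the median widens the miss. This step is one of the 32 steps counted. With the geometries unchanged, a better level, ωB97M-V/def2-TZVP, gives this step a barrier of 72.8 kcal/mol.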